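`c1(ccc2c(c1)OCCO2)Sc1cc(c[c:5]c1OC[CH:3]=[CH2:7])C(=O)N1Cc2c(cccc2)C1`

C7-C5 is the one bond that has to be made, and none has to be broken outright: `c1(ccc2c(c1)OCCO2)Sc1cc(c[c:5]c1OC[CH:3]=[CH2:7])C(=O)N1Cc2c(cccc2)C1>>[c:5]12cc(cc(Sc3ccc4c(c3)OCCO4)c2OC[CH:3][CH2:7]1)C(=O)N1Cc2ccccc2C1`. C7-C3, the double bond of the allyl group, drops to a single bond. In kind, the step is a closure of a six-membered ring by an aryl radical on an allyl group.

What sits on the reacting atoms? C5 is the ring carbon that carries the unpaired electron, and it bears no hydrogen. One ring neighbour of C5 bears the oxygen of the allyl group, and the sulfur stands on the next ring carbon beyond that one. C7 is the terminal methylene, and C3 bears the methylene attached to oxygen.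

What does the product look like? C3 carries the unpaired electron there. The new ring holds six atoms, one of them the oxygen.

How far apart are C7 and C5 in the transition structure, and how long is the double bond there? The optimised saddle point has C7-C5 at 2.32 Å at the saddle point, beside C7-C3 at 1.34 Å at the saddle point.

How do those lengths compare with the two sides of the step? For the double bond, the reactant has a C7-C3 separation of 1.32 Å at the path's start. The product has C7-C5 of length 1.51 Å at the product end, along with a C7-C3 length of 1.49 Å at the product end.

That leaves the energy: how high is the barrier, and where does the product lie? Behind coordinates and energies stands a neural network potential named OrbMol v2. For the energies, the measure is gas-phase free energy (Grimme's treatment of low modes, 298 K, 1 atm), from the starting minimum. For this ring closure the calculation finds a barrier that comes to 8.4 kcal/mol. This step has a reaction energy of -36.0 kcal/mol between the two end minima. The path was followed from one initial conformer. The potential was fitted to ωB97M-V/def2-TZVPD.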